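`CC(C)/[CH:6]=[CH:2]/[CH2:5][N:3]=[N+:9]=[N-:8]`

The bonds N8-C6 and N3-C5, one to be made and one to be broken, are read from the reaction as drawn: `CC(C)/[CH:6]=[CH:2]/[CH2:5][N:3]=[N+:9]=[N-:8]>>CC(C)[C@@H:6]([CH:2]=[CH2:5])[N:8]=[N+:9]=[N-:3]`.

The step drawn here, read from left to right, is a [3,3]-sigmatropic shift of an allylic azide (Winstein rearrangement).

What is the reactant? It is an open-chain allylic azide. C5 is a methylene carbon that carries the azide through N3 and is joined to C2. A trans double bond joins C2 to C6, and C6 bears an isopropyl group and one hydrogen. Along the azide, N3 is bonded to N9 and N9 to the terminal N8.

Which bonds change? N8-C6 forms, joining the terminal nitrogen to the alkene carbon with the isopropyl group. N3-C5 breaks. C5-C2 rises to a double bond, and C2-C6 drops to a single bond.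

What is new in the product? C6 is now a stereocentre bearing the azide through N8, and C5 is a terminal methylene. N3 is the free end of the azide.

The two barriers told here count from the reactant at its lowest located minimum; in this class one molecule passes through the saddle point; all at B3LYP-D3(BJ)/def2-SVP in the gas phase, the geometries and harmonic frequencies too. To the electronic barrier is added the change in zero-point energy, the energy that a molecule's vibrations keep even at absolute zero. This step's barrier is 23.9 kcal/mol in electronic energy and 22.8 kcal/mol with zero-point energy: a correction of -1.1 kcal/mol. Over 71 counted steps of the class: a median correction of -1.4 kcal/mol, -1.6 kcal/mol to -1.1 kcal/mol for four in five; this step's correction lies at the upper end of that range. For a further step of the class: its electronic barrier less 1.4 kcal/mol, margin 0.3 kcal/mol: enough in at least four of five counted steps. 23.9 kcal/mol less 1.4 kcal/mol leaves 22.5 kcal/mol; computed: 22.8 kcal/mol; the gap, 0.3 kcal/mol, lies inside the margin.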